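What the forecaster could see was the pair of drawn structures, `C=N/[C:2](O)=[CH:1]\[C:4](=[O:3])[NH2:5]` and `C=N[C:2](O)([CH:1]=[C:4]=[O:3])[NH2:5]`, the bonds that change between them, and the level and medium for which an answer was wanted. What it did not see was any number of the calculation: no energy, no length, no bond order. The case is therefore one of reasoning from connectivity alone, and it is discussed here item by item.

The structures themselves say this. In the reactant the amino nitrogen N5 is bonded to the carbonyl carbon C4, which also carries O3 and is joined to C1. C1 is in turn doubly bonded to C2, and C2 bears a hydroxyl group and the nitrogen of a methylene imine. In the product N5 stands on C2, which now has four single bonds, while C1, C4 and O3 make up a cumulated chain. The bond C2-N5 forms and the bond C4-N5 breaks. C2-C1 drops to a single bond, and C4-C1 rises to a double bond. The reacting atoms C2, C1, C4 and N5 form a ring of four atoms at the transition state.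

The forecaster pictured the nitrogen as bridging both carbons within this compact ring. It reasoned that such a shift of a group across three atoms should be costly both in geometry and in its electronic demands. The forecaster argued further that the bond to be given up would be stabilised by delocalisation of the nitrogen lone pair into the carbonyl group. It thought that the new bond would go to a carbon that already carries two heteroatom substituents and would give up its conjugation. The forecaster judged the product to be poorer in energy than the conjugated reactant, and it concluded that the barrier should stand above what pericyclic steps commonly demand. For the geometry, the forecaster assumed that a bridging nitrogen would lie about equally distant from the two carbons, so that both partial bonds should come out close to one another in length. The forecaster concluded that the transition state would be central.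

The calculated geometry comes next. The optimised saddle point is identified by a single imaginary frequency of 425i cm-1, and the path has a single stage. For the new bond the optimised structure has C2-N5 at 2.00 Å at the transition state, against C2-N5 at 1.44 Å at the product end of the path. On this distance, the blind forecast of 1.92 Å for C2-N5 at the transition state is 0.08 Å shorter than the calculated value and counts as a hit. The bond from nitrogen to the carbonyl carbon begins with C4-N5 at 1.36 Å at the reactant end of the path, and the saddle point shows C4-N5 at 1.53 Å at the transition state. The forecast of 1.88 Å for C4-N5 is 0.35 Å longer than the calculated value. The two partial bonds thus differ more in length than the forecaster assumed, with the nitrogen nearer to C4 than to C2. The motion along the imaginary mode can be divided between the two bonds: of the stretching of the two forming and breaking bonds in the imaginary mode, C2-N5 makes up 94%.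

The energy is the next question, and a convention is needed for it: barriers are counted from the minimum at the reactant end of the path; unless something else is named they are given in electronic energy, in the gas phase, at ωB97M-V/def2-TZVP//B3LYP-D3(BJ)/def2-SVP. The product end is reached with a 20.2 kcal/mol reaction energy in electronic energy between the minima at the two ends of the path at ωB97M-V/def2-TZVP//B3LYP-D3(BJ)/def2-SVP in the gas phase. Three functionals were applied to one and the same set of geometries: with the saddle point and the minima on both sides kept as optimised at B3LYP-D3(BJ)/def2-SVP, the barrier in electronic energy above the minimum at the reactant end of the path in the gas phase comes to 54.1 kcal/mol at B3LYP-D3(BJ)/def2-SVP, 55.5 kcal/mol at M06-2X/def2-TZVP and 52.9 kcal/mol at ωB97M-V/def2-TZVP. As regards the height of the step, the blind forecast of 52.0 kcal/mol for the barrier in electronic energy above the minimum at the reactant end of the path at ωB97M-V/def2-TZVP//B3LYP-D3(BJ)/def2-SVP in the gas phase lies 0.9 kcal/mol under the calculated value and counts as a hit.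

There remains the place of the saddle point along the path, which is judged from bond orders; by bond order is meant the Wiberg bond order in the IAO basis, by charge the IAO charge, at B3LYP-D3(BJ)/def2-SVP. The calculation assigns to the saddle point a C2-N5 bond order of 0.41 at the transition state and a C4-N5 bond order of 0.85. Along the carbon chain it has a C2-C1 bond order of 1.15 and a C4-C1 bond order of 1.33. Expressed as progress, C2-N5 has made 40% of its change in bond order, and C4-N5 has made 32% of its change in bond order. On average the two forming and breaking bonds stand at 36% of their change in bond order. On the position of the saddle point, the blind forecast that the transition state would be central does not hold: the transition state is early.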